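In `[CH:2]#[N+:7][NH-:6].O=C1C=CC(=O)N1C[CH:3]=[CH2:9]>>O=C1C=CC(=O)N1C[C@@H:3]1[CH:2]=[N:7][NH:6][CH2:9]1`, two bonds have to be made, C2-C3 and N6-C9, and none is drawn as breaking. As drawn, from left to right, this step is a 1,3-dipolar cycloaddition of a nitrile imine to an alkene. The nitrile imine carries only hydrogen at its ends: C2 has one hydrogen and a triple bond to N7, which bears the formal positive charge, and N6, bonded to N7, has one hydrogen and the formal negative charge. The other reactant is a maleimide whose ring nitrogen bears an allyl group, and the alkene that reacts is the allyl one. In it, C3 has one hydrogen and the methylene that links it to the imide nitrogen, and C9 is a terminal methylene carbon. C2-N7 drops to a double bond, and C3-C9 drops to a single bond. The product has a five-membered ring in the sequence C3, C2, N7, N6, C9, and it carries no formal charge. C3 is a stereocentre there, drawn in one configuration. Every barrier here is an electronic energy at B3LYP-D3(BJ)/def2-SVP; a solvent model enters by single points alone, on the geometries optimised in the gas phase; as its zero a barrier has the separated molecules. For this step a barrier of 2.6 kcal/mol in the gas phase stands beside one of 5.1 kcal/mol in a conductor-like polarizable continuum model of toluene, a shift of +2.5 kcal/mol with the change of medium. Across the 217 steps counted in this class, the median shift of the barrier is +1.2 kcal/mol; eight of ten lie between +0.8 kcal/mol and +1.7 kcal/mol; this step belongs to those counted and lies above that span. With a further step of the class in view, the barrier in the gas phase plus 1.2 kcal/mol serves as the estimate of the one in the conductor-like model of toluene; the margin on that is 0.5 kcal/mol, the farthest that the span runs from its median; no error of a continuum model is in that margin, only the spread of the shift. Worked through for this step, 2.6 kcal/mol plus 1.2 kcal/mol equals 3.8 kcal/mol; in the conductor-like model of toluene the calculation finds 5.1 kcal/mol, a distance of 1.3 kcal/mol, outside the margin; with nothing added the gap would be 2.5 kcal/mol.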